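Question: for the step `N[C:3](=[O:5])[CH:9](O)[NH2:1]>>N[C:3]1([NH2:1])[O:5][CH:9]1O`, which bonds change between which labelled atoms, and what barrier does the step have among steps of its class?

C3 is a carbonyl carbon. It carries O5 by a double bond, an unlabelled amino group and C9, which makes it the carbon of an amide group. C9 stands right next to this carbonyl carbon and carries an amino group, whose nitrogen is N1, a hydroxyl group and one hydrogen. N1 bears two hydrogens and O5 bears nothing beyond its double bond. The reactant `NC(=O)C(N)O` is neutral, has no ring and holds two carbons, two nitrogens and two oxygens.

A class means here the same pattern of bonds that form, break or change their order, between the same elements; its members are steps of two public data sets, computed anew.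

In this step two bonds form, one breaks and one changes its order. C9-N1 breaks, and the amino group of N1 parts from its carbon. C3-N1 forms, and this amino group is then bonded to the carbonyl carbon, the neighbour of its old place. C9-O5 forms, and the carbonyl oxygen takes up the place on the neighbouring carbon. C3-O5 drops to a single bond. At the saddle point the reacting atoms form a ring of four atoms. The carbon-carbon bond, the hydroxyl group, the hydrogen on C9 and the unlabelled amino group stand on no list of changes.

The product `N[C:3]1([NH2:1])[O:5][CH:9]1O` is an isomer of the reactant with a new three-membered ring of C3, O5 and C9; C3 now bears two amino groups, and C9 bears the hydroxyl group and the hydrogen.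

Gas phase, electronic energies, barriers from the minimum at the reactant end of the path; the geometries come from B3LYP-D3(BJ)/def2-SVP.

From B3LYP/def2-SVP to B3LYP-D3(BJ)/def2-SVP this step's barrier goes from 78.7 kcal/mol to 78.7 kcal/mol: by 0.0 kcal/mol.

Over 96 steps of the class, computed alike, that change has a median of -0.3 kcal/mol; its middle eight tenths run from -1.0 kcal/mol to +0.2 kcal/mol: this step lies inside that span.

A small median move, -0.3 kcal/mol: what counts on a next step of this class computed alike is the allowance, 0.7 kcal/mol around the barrier at B3LYP/def2-SVP with the median added: it held in eight of ten or more of these steps.

This step's own sum, 78.4 kcal/mol, misses its barrier at B3LYP-D3(BJ)/def2-SVP by 0.3 kcal/mol: within the allowance; with nothing added the two barriers lie 0.0 kcal/mol apart; this step is one of the 96 steps counted.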